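Two oxygens on the sulfur, a methylene group on either side of it, an aryl group on one alkene carbon: you can read all of that straight off the reaction as drawn, `O=[S:4]1(=O)[CH2:6][CH:1]=[C:7](c2cccc(C(F)(F)F)c2)[CH2:3]1>>O=[S:4]=O.FC(F)(F)c1cccc([C:7]([CH:1]=[CH2:6])=[CH2:3])c1`.

The step drawn here, read from left to right, is a cheletropic loss of sulfur dioxide from a 3-sulfolene to a diene.

What is the reactant? It is `O=[S:4]1(=O)[CH2:6][CH:1]=[C:7](c2cccc(C(F)(F)F)c2)[CH2:3]1`, a five-membered ring built from S4, C6, C1, C7 and C3. Now walk round that ring with me. S4 carries its two oxygens and is bonded to C6 and to C3, and each of those two carbons bears two hydrogens. C6 is bonded to C1, which bears one hydrogen and shares the ring's double bond with C7. And what does C7 carry? It bears no hydrogen; its substituent is a phenyl ring, and that phenyl ring has a trifluoromethyl group meta to the bond from C7. C3 closes the ring between C7 and S4. You can see that the two methylene carbons differ as drawn: C6 is attached to the alkene carbon with the hydrogen, C3 to the alkene carbon with the aryl group.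

Which bonds change? Two bonds break, C6-S4 and C3-S4, and S4 departs with its two oxygens as `O=S=O`, sulfur dioxide. C6-C1 rises to a double bond, C7-C3 rises to a double bond, and C1-C7 drops to a single bond. What is left is the open-chain diene `[CH2:6]=[CH:1][C:7](=[CH2:3])c1cccc(C(F)(F)F)c1`, with C6 and C3 as its two methylene ends and the aryl group on C7. The bonds of the phenyl ring and of the trifluoromethyl group stand outside these changes.

On geometries from B3LYP-D3(BJ)/def2-SVP throughout: electronic energies in the gas phase, with barriers from the reactant at its lowest located minimum. At B3LYP-D3(BJ)/def2-SVP this step's barrier is 20.0 kcal/mol, at B3LYP-D3(BJ)/def2-TZVP 25.1 kcal/mol: a move by +5.1 kcal/mol. Eight of ten of the 477 steps of its class computed alike show a move between +3.7 kcal/mol and +6.3 kcal/mol, with a median of +5.2 kcal/mol: this step lies inside that span. What to allow for on a next step of this class computed alike: 1.5 kcal/mol around the barrier at B3LYP-D3(BJ)/def2-SVP with the class's median added, as in eight of ten or more of these steps. For this step the sum is 25.2 kcal/mol and the barrier at B3LYP-D3(BJ)/def2-TZVP 25.1 kcal/mol: 0.1 kcal/mol apart, within the allowance. This step's barrier is better taken from ωB97M-V/def2-TZVP, which on the same geometries gives 33.5 kcal/mol.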